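`N#CC[C@@H:3]1[CH2:4][C:8](c2ccccc2)=[N:1]1`

The bonds to watch are C4-C3, C4-C8, N1-C3 and C8-N1, in the step `N#CC[C@@H:3]1[CH2:4][C:8](c2ccccc2)=[N:1]1>>N#CC/[CH:3]=[N:1]\[C:8](c1ccccc1)=[CH2:4]`. C4-C3 breaks. C4-C8 rises to a double bond, N1-C3 rises to a double bond, and C8-N1 drops to a single bond. No new bond appears between atoms that were unbonded on the left.

On the left, N1, C3, C4 and C8 make a four-membered ring. C3 carries the cyanomethyl group and a hydrogen, C4 is a methylene, and C8 carries the phenyl ring. On the right the ring is gone: the same four atoms form an open chain, with C4 as a methylene end, C8 bearing the phenyl ring, then N1, and C3 bearing the cyanomethyl group. The step drawn here, read from left to right, is a four-electron ring opening of a 1-azetine.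

How high is the pass between the ring and the chain? That question has several correct answers, each tied to a choice of energy, zero, level and medium. Barriers are counted from the reactant at its lowest located minimum; unless something else is named they are given in electronic energy, in the gas phase, at ωB97M-V/def2-TZVP//B3LYP-D3(BJ)/def2-SVP. For this ring opening the calculation arrives at a barrier of 43.2 kcal/mol in electronic energy above the reactant at its lowest located minimum at ωB97M-V/def2-TZVP//B3LYP-D3(BJ)/def2-SVP in the gas phase.

Does that figure stay where it is when the energy comes from other methods and the structures are left untouched? With the saddle point and the minima on both sides kept as optimised at B3LYP-D3(BJ)/def2-SVP, the barrier in electronic energy above the reactant at its lowest located minimum in the gas phase comes to 39.6 kcal/mol at B3LYP-D3(BJ)/def2-SVP, 43.1 kcal/mol at M06-2X/6-311+G(d,p), 43.2 kcal/mol at PBE0-D3(BJ)/def2-SVP and 43.2 kcal/mol at ωB97M-V/def2-TZVP.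

What separates two of these from the method that supplied the geometries? Take them in turn. Set against B3LYP-D3(BJ)/def2-SVP, M06-2X/6-311+G(d,p)//B3LYP-D3(BJ)/def2-SVP raises the barrier, counted from the reactant at its lowest located minimum, by 3.5 kcal/mol, both in electronic energy in the gas phase. Set against B3LYP-D3(BJ)/def2-SVP, PBE0-D3(BJ)/def2-SVP//B3LYP-D3(BJ)/def2-SVP raises the barrier, counted from the reactant at its lowest located minimum, by 3.6 kcal/mol, both in electronic energy in the gas phase.

Does a continuum around the molecule move the barrier? One solvent comes in two models. Going from the gas phase to a conductor-like polarizable continuum model of acetonitrile at B3LYP-D3(BJ)/def2-SVP, in electronic energy, moves the barrier, counted from the reactant at its lowest located minimum, by 0.2 kcal/mol, which counts as about the same. Going from the gas phase to the SMD (solvation model based on density) continuum model of acetonitrile at B3LYP-D3(BJ)/def2-SVP, in electronic energy, moves the barrier, counted from the reactant at its lowest located minimum, by 1.0 kcal/mol, which counts as about the same. A second solvent comes in the same two models. Going from the gas phase to a conductor-like polarizable continuum model of toluene at B3LYP-D3(BJ)/def2-SVP, in electronic energy, moves the barrier, counted from the reactant at its lowest located minimum, by 0.1 kcal/mol, which counts as about the same. Going from the gas phase to the SMD (solvation model based on density) continuum model of toluene at B3LYP-D3(BJ)/def2-SVP, in electronic energy, moves the barrier, counted from the reactant at its lowest located minimum, by 0.9 kcal/mol, which counts as about the same.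

That leaves the other end of the path: how does the open chain stand against the ring? The step has a reaction energy in electronic energy between the minima at the two ends of the path at B3LYP-D3(BJ)/def2-SVP in the gas phase that comes to 0.5 kcal/mol. The same step has a reaction energy in electronic energy between the minima at the two ends of the path at ωB97M-V/def2-TZVP//B3LYP-D3(BJ)/def2-SVP in the gas phase that comes to 5.1 kcal/mol.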